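`C[C:3](=[CH2:2])[C-:6](c1cccc(Cl)c1)[N+:7](C)=[CH2:9]`

Student: How far does the barrier of this step differ from one level of theory to the next?

Tutor: The bond to be made is C9-C2, in the step drawn as `C[C:3](=[CH2:2])[C-:6](c1cccc(Cl)c1)[N+:7](C)=[CH2:9]>>C[C:3]1=[C:6](c2cccc(Cl)c2)[N:7](C)[CH2:9][CH2:2]1`. Nothing in the drawing marks a bond that breaks outright. Take the atoms in turn. C2 is a methylene end, double-bonded to C3, and C3 also carries a methyl group. C3 is joined to C6, the carbon with the formal negative charge and the chlorophenyl ring. C6 is joined to N7, which has the formal positive charge, a methyl group and a double bond to C9, another methylene end. The chain C2, C3, C6, N7, C9 therefore has two open ends, and the new bond joins them. C3-C2 drops to a single bond. N7-C9 drops to a single bond. C6-C3 rises to a double bond. The product as drawn, `CC1=C(c2cccc(Cl)c2)N(C)CC1`, holds a five-membered ring and carries no formal charges.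

The step drawn here, read from left to right, is a 1,5-electrocyclisation of a C-vinyl azomethine ylide.

The saddle point and the minima on both sides were optimised at B3LYP-D3(BJ)/def2-SVP, and each remaining level is a single point on those geometries. Two questions stand open. How high is the barrier at the level of the geometries? And what do the remaining levels give for the barrier and the reaction energy?

A word on reading the energies: unless the sentence names something else, read every energy as electronic energy at B3LYP-D3(BJ)/def2-SVP in the gas phase and every barrier as measured from the reactant at its lowest located minimum. The step has an 11.1 kcal/mol barrier at B3LYP-D3(BJ)/def2-SVP in the gas phase, in electronic energy, above the reactant at its lowest located minimum. Its product end comes with a -43.5 kcal/mol reaction energy at B3LYP-D3(BJ)/def2-SVP in the gas phase, in electronic energy, between the reactant and the product, each at its lowest located minimum.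

The dispersion term is the first thing to look at. At B3LYP-D3(BJ)/def2-SVP, in electronic energy, the D3(BJ) dispersion term moves the barrier, counted from the reactant at its lowest located minimum, by 0.0 kcal/mol: the two values count as about the same. The dispersion-free level on that basis set yields an 11.1 kcal/mol barrier at B3LYP/def2-SVP//B3LYP-D3(BJ)/def2-SVP in the gas phase, in electronic energy, above the reactant at its lowest located minimum. It comes with a -44.6 kcal/mol reaction energy at B3LYP/def2-SVP//B3LYP-D3(BJ)/def2-SVP in the gas phase, in electronic energy, between the reactant and the product, each at its lowest located minimum.

Now a second basis set. The calculation arrives at an 11.2 kcal/mol barrier at B3LYP/6-31G(d)//B3LYP-D3(BJ)/def2-SVP in the gas phase, in electronic energy, above the reactant at its lowest located minimum. The product end here stands at a -46.3 kcal/mol reaction energy at B3LYP/6-31G(d)//B3LYP-D3(BJ)/def2-SVP in the gas phase, in electronic energy, between the reactant and the product, each at its lowest located minimum. Going from B3LYP-D3(BJ)/def2-SVP to B3LYP/6-31G(d)//B3LYP-D3(BJ)/def2-SVP, in electronic energy in the gas phase, moves the barrier, counted from the reactant at its lowest located minimum, by 0.1 kcal/mol: the two values count as about the same.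

Next comes another functional on the basis set of the geometries. This single point has a 10.3 kcal/mol barrier at PBE0-D3(BJ)/def2-SVP//B3LYP-D3(BJ)/def2-SVP in the gas phase, in electronic energy, above the reactant at its lowest located minimum. Alongside it stands a -49.4 kcal/mol reaction energy at PBE0-D3(BJ)/def2-SVP//B3LYP-D3(BJ)/def2-SVP in the gas phase, in electronic energy, between the reactant and the product, each at its lowest located minimum. Going from B3LYP-D3(BJ)/def2-SVP to PBE0-D3(BJ)/def2-SVP//B3LYP-D3(BJ)/def2-SVP, in electronic energy in the gas phase, moves the barrier, counted from the reactant at its lowest located minimum, by 0.8 kcal/mol: the two values count as about the same.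

The final level differs in functional and in basis set at once. It yields an 11.8 kcal/mol barrier at M06-2X/def2-TZVP//B3LYP-D3(BJ)/def2-SVP in the gas phase, in electronic energy, above the reactant at its lowest located minimum. With it goes a -46.6 kcal/mol reaction energy at M06-2X/def2-TZVP//B3LYP-D3(BJ)/def2-SVP in the gas phase, in electronic energy, between the reactant and the product, each at its lowest located minimum. Going from B3LYP-D3(BJ)/def2-SVP to M06-2X/def2-TZVP//B3LYP-D3(BJ)/def2-SVP, in electronic energy in the gas phase, moves the barrier, counted from the reactant at its lowest located minimum, by 0.7 kcal/mol: the two values count as about the same.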